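`CC(C)/[CH:6]=[S+:4]/[O-:5].Fc1cccc([CH:8]=[CH2:9])c1>>CC(C)[C@@H:6]1[S:4][O:5][C@H:8](c2cccc(F)c2)[CH2:9]1`

`CC(C)/[CH:6]=[S+:4]/[O-:5].c1coc([CH:8]=[CH2:9])c1>>CC(C)[C@@H:6]1[S:4][O:5][C@H:8](c2ccco2)[CH2:9]1`

The two reactions drawn here belong to one class: read from left to right, each is a 1,3-dipolar cycloaddition of a sulfine (a thiocarbonyl oxide) to an alkene.

The single change between the two structures is the group on C8: the 3-fluorophenyl member carries a 3-fluorophenyl ring there, and the 2-furyl member carries a 2-furyl ring. In the first ring, the fluorine stands meta to the carbon that bears C8; in the second, the carbon that bears C8 is next to the ring oxygen. C8 is itself a reacting atom, so the varied group sits directly on an atom that gains a bond. The sulfine is the same molecule in both members. Its C6 carries an isopropyl group and one hydrogen and is double-bonded to S4, which is drawn with a positive charge; O5, on S4, is drawn with a negative charge. The alkene partner in each member has C8 double-bonded to C9, a terminal methylene end. In both reactions, two bonds form, C6-C9 and O5-C8. C6-S4 drops to a single bond, C9-C8 drops to a single bond, and no bond breaks in the drawing. Each product is a neutral five-membered ring running through C6, S4, O5, C8 and C9, with the isopropyl group on C6 and the varied group on C8.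

Which barrier is the lower is said only for gaps over 1.0 kcal/mol; the kind of energy and the medium stay the same throughout: electronic energy, in the gas phase; no structure is optimised anew for either level: the geometries are those of B3LYP-D3(BJ)/def2-SVP; both members' barriers are counted from the separated molecules.

At B3LYP-D3(BJ)/def2-SVP, the 3-fluorophenyl member has a barrier of 4.0 kcal/mol and the 2-furyl member one of 3.0 kcal/mol; the gap, 1.0 kcal/mol, is too close to call.

The 3-fluorophenyl member's barrier stands at 15.7 kcal/mol and the 2-furyl member's at 13.9 kcal/mol at ωB97M-V/def2-TZVP, a gap of 1.8 kcal/mol with the 2-furyl member as the lower.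

Between B3LYP-D3(BJ)/def2-SVP and ωB97M-V/def2-TZVP the two barriers move by +11.7 kcal/mol (the 3-fluorophenyl member) and +10.9 kcal/mol (the 2-furyl member); the gap between the two, counted as the 2-furyl member's barrier less the 3-fluorophenyl member's, changes from -1.0 kcal/mol to -1.8 kcal/mol, by 0.8 kcal/mol.

Over 436 counted pairs, made of 356 reactions of this class, the median size of a barrier's move is 11.6 kcal/mol, that of a gap's move 0.7 kcal/mol; 1.1 kcal/mol or less is the move of eight gaps in ten; of the 297 pairs whose gap is called at B3LYP-D3(BJ)/def2-SVP, the order at ωB97M-V/def2-TZVP is the same in 249, the reverse in none and too close to call in 48; this pair is one of those counted.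

As for a further pair of this class, take the gap at B3LYP-D3(BJ)/def2-SVP as the estimate of the gap at ωB97M-V/def2-TZVP, usually to within 1.1 kcal/mol; a single barrier is another matter: its median move, 11.6 kcal/mol, is at least twice the gap's, 0.7 kcal/mol; these numbers are on the change of level alone, not on how true either level is.

Worked on this pair: a move of 0.8 kcal/mol, within the allowance of 1.1 kcal/mol; and an order that cannot be called at B3LYP-D3(BJ)/def2-SVP is called at ωB97M-V/def2-TZVP: the lower barrier is the 2-furyl member's.

How often such an estimate holds was counted on some computed cases of the class; for further cases it may hold less often.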